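`C[C@H:5]1[O:8][CH:2]=[C:3]1c1cccnc1`

Four bonds are at stake: O8-C5, O8-C2, C3-C5 and C2-C3, in `C[C@H:5]1[O:8][CH:2]=[C:3]1c1cccnc1>>C/[CH:5]=[C:3](/c1cccnc1)[CH:2]=[O:8]`. O8-C5 breaks. O8-C2 rises to a double bond. C3-C5 rises to a double bond. C2-C3 drops to a single bond. As drawn, from left to right, this step is a four-electron ring opening of a 2H-oxete.

I read the left side now. The reactant `C[C@H:5]1[O:8][CH:2]=[C:3]1c1cccnc1` holds a four-membered ring. Its members are C5, O8, C2 and C3, in that order round the ring. C5 carries a methyl group and a hydrogen. C2 carries a hydrogen. C3 carries the pyridine ring. C2 and C3 share the double bond of the ring.

Then the right side. The product `C/[CH:5]=[C:3](\[CH:2]=[O:8])c1cccnc1` is an open chain with the pyridine ring as a branch. C5 and C3 are joined by a double bond, and the methyl group stays on C5. C2 is still bonded to C3. O8 is now a carbonyl oxygen on C2, with C2 as its one neighbour. The pyridine ring stays on C3.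

I check the bookkeeping. O8-C5 is the one bond that is lost, so the ring opens. No new pair of atoms gets bonded. The other three changes happen between neighbours that are joined on the left already.

So I have three things to settle. Where on the path does the transition state lie? How high is the climb to it? Does the path have one stage or several? I take them in turn.

To fix the terms, the level is B3LYP-D3(BJ)/def2-SVP in the gas phase and the energies are given in electronic energy, unless something else is named; a barrier is counted from the minimum at the reactant end of the path. For the bonds, the bond orders are of Wiberg's kind, in the IAO basis.

The bond to watch is O8-C5, the one that breaks. I stop on the climb and look at it. At 51% of the stretch of the path in which the bonds change the electronic energy at B3LYP-D3(BJ)/def2-SVP in the gas phase is 27.4 kcal/mol above the minimum at the reactant end of the path, with O8-C5 at 2.01 Å (bond order 0.54).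

Now the saddle point itself. The transition state comes at 57% of the stretch of the path in which the bonds change. Judged by how far the bond changes have come, the transition state is central.

How high does it stand? The saddle point has a barrier of 27.9 kcal/mol in electronic energy above the minimum at the reactant end of the path at B3LYP-D3(BJ)/def2-SVP in the gas phase. Beside it stands a barrier of 31.5 kcal/mol in electronic energy above the minimum at the reactant end of the path at ωB97M-V/def2-TZVP//B3LYP-D3(BJ)/def2-SVP in the gas phase.

And the ring bond: where on the path does it get through the middle of its change? O8-C5 reaches half of its change at 55% of the stretch of the path in which the bonds change.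

How many stages are there? The path runs in one stage.

I commit to that and move to the far side of the saddle, where I look at the same ring bond again. At 97% of the stretch of the path in which the bonds change the electronic energy at B3LYP-D3(BJ)/def2-SVP in the gas phase is 13.5 kcal/mol above the minimum at the reactant end of the path, with O8-C5 at 2.34 Å (bond order 0.12). At 97% of that stretch the path is not yet at its end: the energy there lies 34.6 kcal/mol above the minimum at the product end of the path. The step has a reaction energy of -21.1 kcal/mol in electronic energy between the minima at the two ends of the path at B3LYP-D3(BJ)/def2-SVP in the gas phase.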